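In `O=C1CC[N+:6](=[CH2:2])[N-:9]1.CC(=O)N[CH:8]=[CH2:7]>>CC(=O)N[C@@H:8]1[CH2:2][N:6]2CCC(=O)[N:9]2[CH2:7]1`, C2-C8 and N9-C7 form, and C2-N6 and C8-C7 each drop to a single bond. As drawn, from left to right, this step is a 1,3-dipolar cycloaddition of an azomethine imine to an alkene. The molecule `O=C1CC[N+:6](=[CH2:2])[N-:9]1` is a five-membered ring built from N6, N9, a carbonyl carbon and two methylene carbons. N6 bears the formal positive charge and, outside the ring, the methylene carbon C2, joined to it by a double bond. N9 bears the formal negative charge and stands between N6 and the carbonyl carbon. The alkene `CC(=O)N[CH:8]=[CH2:7]` has a terminal methylene carbon, C7, and a second alkene carbon, C8, which bears one hydrogen and the acetamido group, attached through its nitrogen. The product `CC(=O)N[C@@H:8]1[CH2:2][N:6]2CCC(=O)[N:9]2[CH2:7]1` is one neutral bicycle without formal charges. Its new five-membered ring runs through C8, C2, N6, N9 and C7 and shares N6 and N9 with the ring of the starting molecule. C8 carries the acetamido group, one hydrogen, C2 and C7, and the drawing gives it a defined configuration. A reaction energy is the difference between the separate, relaxed molecules of the two sides; electronic energies in the gas phase are used throughout; the geometries come from B3LYP-D3(BJ)/def2-SVP and stay the same at both levels. This step's reaction energy reads -39.1 kcal/mol at B3LYP-D3(BJ)/def2-SVP and -31.1 kcal/mol at B3LYP-D3(BJ)/def2-TZVP; that is a shift of +8.0 kcal/mol. Within the class, over 238 counted steps, the same change of level shifts the reaction energy by +8.8 kcal/mol in the median, by +8.0 kcal/mol to +10.1 kcal/mol in eight of ten; among those counted, this step lies at the lower end of that span. As to a further step of the class, the reaction energy at B3LYP-D3(BJ)/def2-TZVP is estimated as the one at B3LYP-D3(BJ)/def2-SVP plus 8.8 kcal/mol; the margin is 1.3 kcal/mol, as far as that span reaches from the median; the margin tells how well the one level can stand in for the other in this class, not how accurate either is. Worked on this step, -39.1 kcal/mol plus 8.8 kcal/mol makes -30.3 kcal/mol; the value computed at B3LYP-D3(BJ)/def2-TZVP is -31.1 kcal/mol, 0.8 kcal/mol away, inside the margin. B3LYP-D3(BJ)/def2-TZVP puts this step's reaction energy too high: on the same geometries ωB97M-V/def2-TZVP gives -42.4 kcal/mol.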